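`CC(C)C/[CH:7]=[CH:5]/[CH2:8][SiH:3](C)C`

One group changes between our two structures, and it is the group on C7: isobutyl in one, acetoxy in the other. Let's put both on the board. Here is the isobutyl member, `CC(C)C/[CH:7]=[CH:5]/[CH2:8][SiH:3](C)C>>CC(C)C[C@H:7]([CH:5]=[CH2:8])[SiH:3](C)C`, and here is the acetoxy member, `CC(=O)O/[CH:7]=[CH:5]/[CH2:8][SiH:3](C)C>>CC(=O)O[C@H:7]([CH:5]=[CH2:8])[SiH:3](C)C`.

Everything else in the drawings is shared, and we can read the step straight off them. Si3 starts on C8 and ends on C7. Si3-C7 forms, Si3-C8 breaks, C8-C5 rises to a double bond and C5-C7 drops to a single bond. The changed group stands on C7, an atom that gains a bond to silicon.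

That leaves us with some open questions. What does swapping isobutyl for acetoxy on that atom do to the height of the barrier? What happens to the two silicon-carbon distances at the transition state, and to the energy at the end of the step?

Before we put up any energy, here are the ground rules: the level is ωB97M-V/def2-TZVP//B3LYP-D3(BJ)/def2-SVP in the gas phase and the energies are given in electronic energy, unless something else is named; a barrier is counted from the reactant at its lowest located minimum. Starting with the barrier, from the isobutyl member to the acetoxy member the barrier in electronic energy above the reactant at its lowest located minimum at ωB97M-V/def2-TZVP//B3LYP-D3(BJ)/def2-SVP in the gas phase goes up by 4.9 kcal/mol, from 48.9 kcal/mol to 53.8 kcal/mol.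

Now we go to the saddle point of each member and watch the silicon between its two carbons. The bond orders are of Wiberg's kind, in the IAO basis, at B3LYP-D3(BJ)/def2-SVP. The group sits on C7. We begin with the bond that reaches it, Si3-C7, and read it beside Si3-C8, the bond that breaks. Si3-C7 at the transition state of the isobutyl member, 2.36 Å, and Si3-C8, 2.35 Å, are about the same, and Si3-C7 at the transition state of the acetoxy member, 2.36 Å, and Si3-C8, 2.35 Å, are about the same.

Which of the two silicon bonds has got further along in each member? Si3-C8 is further along than Si3-C7 at the transition state of the isobutyl member, and at the transition state of the acetoxy member, Si3-C8 is further along than Si3-C7. Setting the members side by side, the two members are about the same in the Si3-C7 distance, the Si3-C8 distance, the share of its change in bond order that Si3-C7 has made and the share of its change in bond order that Si3-C8 has made, all at the transition state. Along the path itself, the transition state is central in both members.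

Where does the step end? The two products are `[CH2:8]=[CH:5][C@@H:7](CC(C)C)[SiH:3](C)C` and `[CH2:8]=[CH:5][C@@H:7](OC(C)=O)[SiH:3](C)C`, each with silicon now on C7. For these, the reaction energy in electronic energy between the separate, relaxed molecules of the two sides at ωB97M-V/def2-TZVP//B3LYP-D3(BJ)/def2-SVP in the gas phase for the isobutyl member, 2.6 kcal/mol, is lower than that for the acetoxy member, 4.2 kcal/mol.

We set a second pair of barriers beside the first pair: the barrier in electronic energy above the reactant at its lowest located minimum at B3LYP-D3(BJ)/def2-SVP in the gas phase for the isobutyl member, 51.3 kcal/mol, is lower than that for the acetoxy member, 54.6 kcal/mol.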